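What did the forecaster have to go on? You should picture the structures, the bonds that change, the level and the medium, and not one number from the calculation. Look at the step as drawn: `O=[N+]([O-])c1cccc([S@@:8](=O)[O:5][CH2:4][C:7]#[CH:9])c1>>O=[N+]([O-])c1cccc([S@:8](=O)([CH:9]=[C:7]=[CH2:4])=[O:5])c1`. The step drawn here, read from left to right, is a [2,3] rearrangement of a propargyl sulfinate to an allenyl sulfone.

Read the left side with me. S8 carries the aryl ring with its nitro group and a doubly bonded oxygen, and it is joined through O5 to the methylene carbon C4. C4 is bonded to C7, and C7 is triple-bonded to the terminal carbon C9. Which bonds must change? C9-S8 forms and C4-O5 breaks. C7-C4 rises to a double bond, C9-C7 drops from a triple to a double bond, and O5-S8 gains double-bond character. The reacting atoms S8, O5, C4, C7 and C9 form a ring of five atoms at the transition state.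

What would somebody reason from this alone? The forecaster reasoned that the nitro group should withdraw electron density and leave the sulfur lone pair less nucleophilic. That should make bond formation to C9 harder and add to the barrier. The forecaster reasoned that the open end at C9 should let the alkyne bend readily toward the allene. For the geometry, the forecaster expected C4-O5 to be clearly stretched at the transition state. C9-S8 was expected to be longer, with a large sulfur atom that should begin bonding at long range. The forecaster reasoned that a strongly exothermic step should have no late transition state. It concluded that the transition state would be central.

Now to the calculation. Fix the convention for the energies: energies are given in electronic energy at PBE0-D3(BJ)/def2-TZVP//B3LYP-D3(BJ)/def2-SVP in the gas phase, unless something else is named, and a barrier is counted from the minimum at the reactant end of the path. How high is the climb? The calculation gives a barrier in electronic energy above the minimum at the reactant end of the path at PBE0-D3(BJ)/def2-TZVP//B3LYP-D3(BJ)/def2-SVP in the gas phase that comes to 22.2 kcal/mol. The blind forecast of 26.0 kcal/mol for the barrier in electronic energy above the minimum at the reactant end of the path at PBE0-D3(BJ)/def2-TZVP//B3LYP-D3(BJ)/def2-SVP in the gas phase came out 3.8 kcal/mol too high. And the overall energy of the step? The step comes with a -19.0 kcal/mol reaction energy in electronic energy between the minima at the two ends of the path at PBE0-D3(BJ)/def2-TZVP//B3LYP-D3(BJ)/def2-SVP in the gas phase.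

What of the forming bond? The optimised structures have C9-S8 measuring 1.80 Å at the product end of the path and C9-S8 measuring 1.94 Å at the transition state. The forecast of 2.45 Å for C9-S8 came out 0.51 Å too long. And the bond that breaks? Here you find C4-O5 measuring 1.43 Å at the reactant end of the path and C4-O5 measuring 1.59 Å at the transition state. The forecast of 2.05 Å for C4-O5 came out 0.46 Å too long.

How far has each bond come? You need a measure for that: the bond orders are of Wiberg's kind, in the IAO basis and the charges are IAO charges, at B3LYP-D3(BJ)/def2-SVP. On sulfur you read 1.24 e on S8 at the reactant end of the path and 1.66 e on S8 at the transition state. At the other end of the forming bond stand -0.20 e on C9 at the reactant end of the path and -0.36 e on C9 at the transition state. The computed saddle structure carries a bond order of 0.61 for C9-S8 and a bond order of 0.72 for C4-O5. Around the ring you meet a bond order of 1.20 for C7-C4, a bond order of 0.85 for O5-S8 and a bond order of 2.09 for C9-C7. What about the sequence? Along the path C9-S8 changes before C4-O5, and along the path the bonds change in one stage. C9-S8 has covered 82% of the way to its product bond order at the transition state, while C4-O5 has covered 23% of the way to its product bond order. The two forming and breaking bonds have made 52% of their change in bond order on average. The blind forecast that the transition state would be central holds: the transition state is central.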